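In the reactant `[H]/N=[C:8](/N)[NH:6][CH:9]=[O:7]` the carbon C8 bears an imino nitrogen and an amino nitrogen, and its third bond goes to N6. N6 carries one hydrogen and is joined to the formyl carbon C9, whose double bond runs to O7. In the product `[H]/N=[C:8](/N)[O:7]/[CH:9]=[N:6]/[H]` the same C8, with the same two nitrogen groups, hangs on O7.

Which bonds must change can be read from the two drawings. N6-C8 breaks. C8-O7 forms. N6-C9 rises to a double bond, and C9-O7 drops to a single bond. C8 passes from one end of the three-atom unit N6, C9, O7 to the other, so the reacting atoms form a ring of four atoms at the transition state.

How high should the barrier be? The forecaster reasoned that a four-membered cyclic transition state has poor orbital overlap and should cost a good deal of energy. It reasoned further that the two nitrogen lone pairs next to C8 would let this carbon carry positive charge, while the formamide part could spread negative charge over N6 and O7. The migration was pictured by the forecaster as a cation sliding along an anion, which should bring the barrier down from that of an unstabilised carbon.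

What about the sequence of events? The forecaster argued that a C8 so able to carry positive charge should let go of the old bond first, and that the new bond would close afterwards. The product was expected to be poorer in energy, since the forecaster thought that the amide conjugation between N6 and C9 would be given up. From this the forecaster inferred that the transition state should be late. It expected no intermediate and no shoulder, and thus a path in a single stage.

Now the path itself, with two conventions: barriers are counted from the minimum at the reactant end of the path; unless something else is named they are given in electronic energy, in the gas phase, at B3LYP-D3(BJ)/def2-SVP, and bond orders are Wiberg bond orders in the IAO basis.

Where is the top, and how do the two bonds to C8 stand there? In the calculation, at 54% of the stretch of the path in which the bonds change the electronic energy at B3LYP-D3(BJ)/def2-SVP in the gas phase is 56.0 kcal/mol above the minimum at the reactant end of the path, with C8-O7 at 1.99 Å (bond order 0.32), N6-C8 at 2.05 Å (0.31). The climb from the reactant is a barrier in electronic energy above the minimum at the reactant end of the path at B3LYP-D3(BJ)/def2-SVP in the gas phase that comes to 56.0 kcal/mol. Single-point energies on the same geometries yield a barrier in electronic energy above the minimum at the reactant end of the path at ωB97M-V/def2-TZVP//B3LYP-D3(BJ)/def2-SVP in the gas phase that comes to 55.5 kcal/mol. On the height, the blind forecast of 38.0 kcal/mol for the barrier in electronic energy above the minimum at the reactant end of the path at B3LYP-D3(BJ)/def2-SVP in the gas phase lies 18.0 kcal/mol under the calculated value.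

Where the saddle point sits among the bond changes is the next question: the blind forecast that the transition state would be late does not hold: judged by how far the bond changes have come, the transition state is central.

Do the two bonds to C8 change as a pair? N6-C8 is half changed at 40% of the stretch of the path in which the bonds change, and C8-O7 is half changed at 65% of that stretch. As for the sequence, the blind forecast that N6-C8 would change before C8-O7 along the path holds: along the path N6-C8 changes before C8-O7.

Beyond the top, the thing to look at is the distance of C8 from each of its two partners near the product end. There, at 98% of the stretch of the path in which the bonds change the electronic energy at B3LYP-D3(BJ)/def2-SVP in the gas phase is 34.0 kcal/mol above the minimum at the reactant end of the path, with C8-O7 at 1.47 Å (bond order 0.83), N6-C8 at 2.42 Å (0.03).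

There remains the form of the profile. The blind forecast that the path would run in one stage holds: the path runs in one stage.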